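`Fc1ccccc1[C:9]#[N+:8][S-:1].FC(F)[C:4]#[CH:6]`

When one group on a terminal alkyne is varied and its partner stays the same, how high is the barrier to ring closure, and which other quantity changes along with that barrier?

All four members start from the same molecule, `Fc1ccccc1[C:9]#[N+:8][S-:1]`. In it, C9 carries a benzene ring with a fluorine atom beside the point of attachment, and C9 is triply bonded to N8, which in turn carries S1. As drawn, N8 bears a formal positive charge and S1 a formal negative charge. The partner in each case is a terminal alkyne, with a hydrogen on C6 and the varied group on C4. Written out for the difluoromethyl member, the step is `Fc1ccccc1[C:9]#[N+:8][S-:1].FC(F)[C:4]#[CH:6]>>Fc1ccccc1-[c:9]1[n:8][s:1][cH:6][c:4]1C(F)F`.

Two bonds form in every member: C9-C4 and S1-C6. C9-N8 and C4-C6 are triple bonds as drawn in the reactants and stand as ring bonds in the product. Nothing leaves: every atom of both reactants is found again in the product. The product of each member contains a new five-membered ring of one sulfur, one nitrogen and three carbons. Read around that ring, the atoms run S1, N8, C9, C4, C6 and back to S1.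

What differs sits at one place. The varied group stands on C4, the alkyne carbon that binds C9, and in the product it sits on the ring carbon next to the one that carries the fluorinated benzene ring. C6, the carbon that binds S1, carries hydrogen in all four members. Taken in the order difluoromethyl, methylthio, trifluoromethyl and oxazol-2-yl, the alkynes are `C#CC(F)F`, `C#CSC`, `C#CC(F)(F)F` and `C#Cc1ncco1`.

As drawn, they fall into three groups by the atom attached to C4. In the difluoromethyl and trifluoromethyl members it is a saturated carbon bearing fluorine. A hydrogen on that carbon in the one is a fluorine in the other, and nothing else separates these two alkynes. In the methylthio member the attached atom is a sulfur that carries a methyl group, and its product therefore contains two sulfur atoms, one in the new ring and one outside it. In the oxazol-2-yl member the attached atom is a ring carbon that stands between the oxygen and the nitrogen of its own ring. The product of that member holds two five-membered rings joined by a single bond, besides the benzene ring.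

Two matters remain open: the height of the barrier for each group, and the quantity that changes with it from member to member.

For all that comes next, energies are given in electronic energy at ωB97M-V/def2-TZVP//B3LYP-D3(BJ)/def2-SVP in the gas phase, unless something else is named, and a barrier is counted from the separated molecules. The calculation ranks the four alkynes in rising order of the barrier in electronic energy above the separated molecules at ωB97M-V/def2-TZVP//B3LYP-D3(BJ)/def2-SVP in the gas phase: the trifluoromethyl member, 6.3 kcal/mol, and the oxazol-2-yl member, 6.8 kcal/mol, about the same; the difluoromethyl member, 8.2 kcal/mol, and the methylthio member, 8.9 kcal/mol, about the same. Across the series, this comes to a range of 2.6 kcal/mol between the lowest and the highest value of the barrier in electronic energy above the separated molecules at ωB97M-V/def2-TZVP//B3LYP-D3(BJ)/def2-SVP in the gas phase in the series. The same four saddle points also carry a second energy. On that count, the alkynes span a range of 2.8 kcal/mol between the lowest and the highest value of the barrier in electronic energy above the separated molecules at B3LYP-D3(BJ)/def2-SVP in the gas phase in the series.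

A barrier belongs to the top of the path, and the reaction energy belongs to its two ends. How far below the separated reactants does each product lie? The four ring closures stand in rising order of the reaction energy in electronic energy between the separate, relaxed molecules of the two sides at ωB97M-V/def2-TZVP//B3LYP-D3(BJ)/def2-SVP in the gas phase: the difluoromethyl member, -91.6 kcal/mol, and the trifluoromethyl member, -91.6 kcal/mol, and the oxazol-2-yl member, -90.8 kcal/mol, about the same; the methylthio member, -85.7 kcal/mol.

The next quantity is a distance at the transition state, where each of the two new bonds has a length of its own. S1-C6 ends on the carbon next to C4, one atom removed from the varied group. What is its length in each member? The computed structures arrange the members in rising order of the length of S1-C6 at the transition state: the oxazol-2-yl member, 2.50 Å; the trifluoromethyl member, 2.61 Å, and the difluoromethyl member, 2.62 Å, and the methylthio member, 2.63 Å, about the same.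

C9-C4 ends on the very carbon that carries the group, and it is the next bond to ask about. The optimised structures place C9-C4 at 2.41 Å at the transition state of the difluoromethyl member and C9-C4 at 2.37 Å at the transition state of the methylthio member. For the remaining two alkynes they place C9-C4 at 2.41 Å at the transition state of the trifluoromethyl member and C9-C4 at 2.40 Å at the transition state of the oxazol-2-yl member.

A distance is one measure of a forming bond, and its bond order is another. How far has each new bond come on the way to its value in the product? Bond orders are Wiberg bond orders in the IAO basis, at B3LYP-D3(BJ)/def2-SVP.

For the group with two fluorines, C9-C4 has covered 17% of the way to its product bond order at the transition state of the difluoromethyl member, and S1-C6 has covered 21% of the way to its product bond order. On the scale the calculation uses for such a comparison, S1-C6 and C9-C4 are about equally far along at the transition state of the difluoromethyl member. Where sulfur stands on C4, C9-C4 has covered 17% of the way to its product bond order at the transition state of the methylthio member, and S1-C6 has covered 22% of the way to its product bond order. With three fluorines on the attached carbon, C9-C4 has covered 16% of the way to its product bond order at the transition state of the trifluoromethyl member, and S1-C6 has covered 22% of the way to its product bond order. Where a ring carbon stands on C4, C9-C4 has covered 16% of the way to its product bond order at the transition state of the oxazol-2-yl member, and S1-C6 has covered 26% of the way to its product bond order.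

Where, then, does the saddle point lie on the path from the reactants to the ring? The transition state is early in all four members.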